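The two sides of the step, as drawn, are `C1CCC[C:2](=[O+:7][O-:1])CC1.[NH3:6]>>C1CCC[C:2]([O:7][OH:1])([NH2:6])CC1`. The step drawn here, read from left to right, is an addition of an N-H bond across a carbonyl oxide.

The left side holds two separate molecules. One is `[O-:1][O+:7]=[C:2]1CCCCCC1`, a seven-membered carbocycle. Six of its ring atoms are methylene groups, and the seventh bears the carbonyl oxide. That seventh atom is C2, which carries no hydrogen and stands joined to O7 by a double bond. O7 bears the formal positive charge. O1, the terminal oxygen, bears the formal negative charge and has no hydrogen on it. The other molecule is ammonia, `[NH3:6]`, uncharged, with N6 as its nitrogen and H6 as the one of its three hydrogens that changes partner. The right side holds one molecule, `[NH2:6][C:2]1([O:7][OH:1])CCCCCC1`, in which no atom has a formal charge. Two bonds are new on this side. C2-N6 forms between the ring carbon and the ammonia nitrogen, and O1-H6 forms at the terminal oxygen. N6-H6 breaks, so H6 is bonded to oxygen on the right and to nitrogen on the left. C2-O7 drops to a single bond. N6 is now the nitrogen of an amino group on C2, and O7, O1 and H6 make up a hydroperoxy group on that carbon.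

Both reaction energies are taken between the separate, relaxed molecules of the two sides, the reactant side's energy being taken off the product side's; the class is one in which two molecules become one; a single level serves throughout, B3LYP-D3(BJ)/def2-SVP in the gas phase, for geometries and harmonic frequencies too; ideal gases, 1 atm for each species, 298.15 K: so the free energies are defined; the entropy term is the step's change of entropy times minus the temperature, and entropy that is lost gives that term a plus sign. In electronic energy the reaction energy is -39.0 kcal/mol, in free energy -24.4 kcal/mol: this step's correction comes to +14.6 kcal/mol. One molecule is left where two moved and turned freely, their lost motion now vibration: the entropy term alone comes to +11.5 kcal/mol; zero-point energy and thermal enthalpy make up the other +3.1 kcal/mol of the correction. Taking every class together, over 30,148 computed steps in which two molecules become one, none larger than 28 non-hydrogen atoms, the middle one of the corrections is +18.1 kcal/mol; four in five stay between +16.0 kcal/mol and +19.8 kcal/mol; so the rule by the count of molecules reads, for a step of no known class: its electronic reaction energy plus 18.1 kcal/mol, with 2.1 kcal/mol as the margin. That count is mostly of cycloadditions, though, and a whole class of any kind can lie outside its margin, often at about 15 kcal/mol. Narrowed to this class (41 counted steps) the median correction is +15.8 kcal/mol and four in five fall between +13.9 kcal/mol and +17.2 kcal/mol; this step's own correction lies inside that range. For a further step of the class: add 15.8 kcal/mol to its electronic reaction energy to obtain the one in free energy; margin 1.9 kcal/mol (that range's widest reach from the median: at least four in five of the counted corrections are inside that margin); it is the correction's spread that the margin measures: how accurate the reaction energy is at this level is another matter. Here the rule by the count of molecules yields -20.9 kcal/mol and the calculation -24.4 kcal/mol: a gap of 3.5 kcal/mol, outside that rule's margin of 2.1 kcal/mol. The class's rule, worked likewise: -39.0 kcal/mol plus 15.8 kcal/mol gives -23.2 kcal/mol, and that lies 1.2 kcal/mol from the computed -24.4 kcal/mol, inside the class's margin of 1.9 kcal/mol; of the two the class's rule lands nearer.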